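Look at the two drawn molecules with me, and start where the forecaster started. The forecaster thought at once of a bimolecular substitution at a primary carbon. It reasoned that the anionic oxygen would come in opposite the bromine, and that the new bond to oxygen would grow while the bond to bromine gave way.

Let us fix the names: partner A is `[O-:5]O`, which bears O5, and partner B is `[Br:6][CH2:8]C1CC1`, which bears Br6 and C8. The whole change is `O[O-:5].C1CC1[CH2:8][Br:6]>>O[O:5][CH2:8]C1CC1.[Br-:6]`. Two bonds are involved. O5-C8 forms. C8-Br6 breaks. C8 is a methylene carbon, and its only carbon neighbour belongs to a three-membered ring.

How did the forecaster get to a barrier? The forecaster judged bromide a good leaving group. It thought that the lone pairs on the neighbouring oxygen should make the attacking oxygen a strong nucleophile for its basicity. The forecaster reasoned that the small ring, being one bond away from C8, would not get in the way of the approach. It expected the ring bonds to help the reacting carbon slightly. The forecaster argued that a polar aprotic continuum would not stabilise the anion strongly, so the barrier should be what one would expect of a primary bromide meeting a good anionic nucleophile.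

And the geometry? The forecaster pictured a fairly synchronous event. It thought that the bond to bromine, being long and soft, would have stretched noticeably at the saddle point, while the bond to oxygen would still be well above its final length. The forecaster concluded that making and breaking would be comparably advanced, and that the transition state would be central.

Now to the calculation, geometry to begin with. The optimised saddle point carries a single imaginary frequency of 306i cm-1, and along the path the bonds change in one stage. Where does the oxygen stand? The structure has O5-C8 measuring 2.43 Å at the transition state, against O5-C8 measuring 1.43 Å at the product end of the path. On that distance, the blind forecast of 2.05 Å for O5-C8 at the transition state came out 0.38 Å too short. And the leaving group? You find C8-Br6 measuring 2.33 Å, which you can set beside C8-Br6 measuring 2.01 Å at the reactant end of the path. The blind forecast of 2.40 Å for C8-Br6 at the transition state came out 0.07 Å too long, which counts as a hit.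

Lengths are one yardstick; bond orders are another. A word on terms: by bond order is meant the Wiberg bond order in the IAO basis, by charge the IAO charge, at B3LYP-D3(BJ)/ma-def2-SVP (with p functions on hydrogen). At the saddle point the analysis yields a bond order of 0.19 for O5-C8 at the transition state and a bond order of 0.59 for C8-Br6. How far along is each bond? O5-C8 has covered 20% of the way to its product bond order, and C8-Br6 has covered 36% of the way to its product bond order. Where has the charge gone? For the oxygen you have O5 with a charge of -0.83 e at the reactant end of the path and O5 with a charge of -0.70 e at the transition state. For the bromine you have Br6 with a charge of -0.17 e at the reactant end of the path and Br6 with a charge of -0.52 e at the transition state. Between the two molecules, partner A has given up 0.17 e of charge at the transition state. As an average over the pair of bonds, the two forming and breaking bonds have made 28% of their change in bond order on average at the transition state. That brings us to the place of the saddle point on the path: the blind forecast that the transition state would be central does not hold: the saddle point is early.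

What remains is the energy, and you need the convention before any value: unless something else is named, an energy here is an enthalpy at ωB97M-V/def2-TZVP on geometries from B3LYP-D3(BJ)/ma-def2-SVP (with p functions on hydrogen) in a conductor-like polarizable continuum model of acetonitrile, and a barrier is counted from the separated molecules; the geometries were optimised in that medium too. The overall change comes with a reaction energy of -46.7 kcal/mol in enthalpy between the separate, relaxed molecules of the two sides at ωB97M-V/def2-TZVP//B3LYP-D3(BJ)/ma-def2-SVP (with p functions on hydrogen) in a conductor-like polarizable continuum model of acetonitrile. How high is the climb? Computed for this step is a barrier of 5.0 kcal/mol in enthalpy above the separated molecules at ωB97M-V/def2-TZVP//B3LYP-D3(BJ)/ma-def2-SVP (with p functions on hydrogen) in a conductor-like polarizable continuum model of acetonitrile. Regarding this height, the blind forecast of 12.0 kcal/mol for the barrier in enthalpy above the separated molecules at ωB97M-V/def2-TZVP//B3LYP-D3(BJ)/ma-def2-SVP (with p functions on hydrogen) in a conductor-like polarizable continuum model of acetonitrile came out 7.0 kcal/mol too high.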